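In `C[Si](C)(C)O[CH2:9][CH2:5][S@@:4](C)=[O:1]>>C[S:4][OH:1].C[Si](C)(C)O[CH:9]=[CH2:5]`, which bonds have to be made and broken, and what is each molecule?

The step drawn here, read from left to right, is a sulfoxide syn elimination. H9-O1 has to be made, and H9-C9 and C5-S4 have to be broken. Take the reactant atom by atom. It is a sulfoxide: S4 carries a methyl group, O1 and the methylene carbon C5, and it is drawn with a defined configuration. C5 is bonded to C9, a methylene carbon that carries H9, another hydrogen and the oxygen of a trimethylsilyl ether. C9-C5 rises to a double bond. One product is methanesulfenic acid, in which S4 has two neighbours, the methyl carbon and O1, and O1 bears the former H9. The sulfur-oxygen bond, drawn double in the reactant, is drawn single in this product. The other product is a trimethylsilyl vinyl ether: C9 bears one hydrogen and the ether oxygen, and C5 is a methylene end with two hydrogens.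

Every barrier here is an electronic energy at B3LYP-D3(BJ)/def2-SVP; barriers are heights above the reactant at its lowest located minimum; nothing was optimised in a solvent model: the gas-phase geometries are kept, and the energy in such a model is computed on them as they are. In a conductor-like polarizable continuum model of acetonitrile this step's barrier is 29.3 kcal/mol; in the SMD (solvation model based on density) continuum model of acetonitrile it is 28.9 kcal/mol: the change of model shifts the barrier by -0.4 kcal/mol. Taking the 96 counted steps of the class together, this change of model moves the barrier by -0.8 kcal/mol in the median; -1.0 kcal/mol to -0.4 kcal/mol covers eight of ten steps; this step is one of the counted; it lies at the upper edge of that span. As for a further step of this class, the class's rule gives that step's barrier in the SMD model of acetonitrile as the one in the conductor-like model of acetonitrile less 0.8 kcal/mol, the margin being 0.4 kcal/mol, the span's greatest distance from the median; what the margin covers is the shift's spread among the counted steps, not a model's error. Carried out on this step, the rule gives 29.3 kcal/mol less 0.8 kcal/mol, that is 28.5 kcal/mol; computed in the SMD model of acetonitrile, the barrier is 28.9 kcal/mol; the two lie 0.4 kcal/mol apart, inside the margin; the barrier in the conductor-like model of acetonitrile, left as it is, lies just as far from the value computed in the SMD model of acetonitrile, 0.4 kcal/mol. On the same geometries the more reliable ωB97M-V/def2-TZVP puts this step's gas-phase barrier 12.8 kcal/mol higher than B3LYP-D3(BJ)/def2-SVP does.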